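Let's put the step on the board, `CC[O:7][C@:4]1(COC(C)=O)[N:5]=[N:3]1>>CC[O:7][C:4]COC(C)=O.[N:5]#[N:3]`, and start with the bonds: C4-N5 breaks and C4-N3 breaks. As drawn, no bond forms between atoms that were apart.

Let's read the left side slowly. The reactant carries a three-membered ring of one carbon and two nitrogens, with a double bond drawn between the nitrogens. C4 is the ring carbon; it bears the ethoxy group through O7 and a methylene group that carries the ester group. On the right, C4 keeps those two substituents and stands outside any ring, while N5 and N3 leave as dinitrogen, with N5-N3 drawn triple. As drawn, from left to right, this step is a loss of dinitrogen from a diazirine to a carbene.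

We have the saddle point and the minima on both sides optimised at B3LYP-D3(BJ)/def2-SVP, and every other level we look at today is a single point on those geometries. So we have three questions for the board. How high is the barrier at each level? How far does that number differ from one level to the next? What reaction energy does each level give?

Before we write anything down, we agree on terms: the setting, unless another is named: electronic energy, B3LYP-D3(BJ)/def2-SVP, the gas phase, with a barrier measured from the reactant at its lowest located minimum. The diazirine faces a barrier that comes to 25.9 kcal/mol in electronic energy above the reactant at its lowest located minimum at B3LYP-D3(BJ)/def2-SVP in the gas phase. Keeping the basis set and changing the functional, we write down a barrier that comes to 32.1 kcal/mol in electronic energy above the reactant at its lowest located minimum at PBE0-D3(BJ)/def2-SVP//B3LYP-D3(BJ)/def2-SVP in the gas phase. The entry beside it, with that functional and another basis set, is a barrier that comes to 28.8 kcal/mol in electronic energy above the reactant at its lowest located minimum at PBE0-D3(BJ)/def2-TZVP//B3LYP-D3(BJ)/def2-SVP in the gas phase. The last entry belongs to a third functional with a basis set of its own: a barrier that comes to 30.0 kcal/mol in electronic energy above the reactant at its lowest located minimum at ωB97X-D/6-311+G(d,p)//B3LYP-D3(BJ)/def2-SVP in the gas phase.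

Now the right side of the board, the carbene and dinitrogen set against the diazirine. We begin this column with a 4.6 kcal/mol reaction energy in electronic energy between the separate, relaxed molecules of the two sides at B3LYP-D3(BJ)/def2-SVP in the gas phase. In the same order, the next entry is a 13.8 kcal/mol reaction energy in electronic energy between the separate, relaxed molecules of the two sides at PBE0-D3(BJ)/def2-SVP//B3LYP-D3(BJ)/def2-SVP in the gas phase. Then comes a 7.7 kcal/mol reaction energy in electronic energy between the separate, relaxed molecules of the two sides at PBE0-D3(BJ)/def2-TZVP//B3LYP-D3(BJ)/def2-SVP in the gas phase. The column closes with a 2.5 kcal/mol reaction energy in electronic energy between the separate, relaxed molecules of the two sides at ωB97X-D/6-311+G(d,p)//B3LYP-D3(BJ)/def2-SVP in the gas phase.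

With all four barriers written down, we set each against the geometry's own level. With B3LYP-D3(BJ)/def2-SVP as the reference, PBE0-D3(BJ)/def2-SVP//B3LYP-D3(BJ)/def2-SVP gives a barrier, counted from the reactant at its lowest located minimum, that is 6.2 kcal/mol higher, in electronic energy in the gas phase. Next in the same order, with B3LYP-D3(BJ)/def2-SVP as the reference, PBE0-D3(BJ)/def2-TZVP//B3LYP-D3(BJ)/def2-SVP gives a barrier, counted from the reactant at its lowest located minimum, that is 2.9 kcal/mol higher, in electronic energy in the gas phase. And for the last entry, with B3LYP-D3(BJ)/def2-SVP as the reference, ωB97X-D/6-311+G(d,p)//B3LYP-D3(BJ)/def2-SVP gives a barrier, counted from the reactant at its lowest located minimum, that is 4.1 kcal/mol higher, in electronic energy in the gas phase.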